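Bonds to make and break in `FC(F)(F)O[C@H:6]1[CH2:5][c:9]2cccc[c:4]21>>FC(F)(F)O/[CH:6]=[c:4]1\cccc[c:9]1=[CH2:5]`: C6-C5 breaks, C6-C4 rises to a double bond, C9-C5 rises to a double bond, and C9-C4 drops to a single bond. No new pair of atoms gets joined here, and no hydrogen moves. All four changes sit on the same four carbons.

Start with the reactant. It is a four-membered ring fused to a six-membered ring. Going round the outer ring: C6 carries the trifluoromethoxy group and one hydrogen, C5 is a methylene carbon, and C9 and C4 are the ring-fusion carbons. C6 is bonded to C5 and C4, and C5 to C6 and C9. C9-C4 is the bond shared by the two rings. C6 is a stereocentre as drawn.

Now cut C6-C5, the one bond joining the two carbons outside the six-membered ring. The outer ring opens, with C6 still attached to C4 and C5 still attached to C9. As bookkeeping, two curved arrows draw the whole change: the pair of C6-C5 moves into C6-C4, and the pair of the drawn double bond C9-C4 moves into C9-C5.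

The product keeps its six-membered ring, now with a different set of double bonds. It carries two exocyclic double bonds on neighbouring ring atoms, and its other four carbons hold two ring double bonds. C5 ends as a methylene end with its two hydrogens. C6 keeps its hydrogen and the trifluoromethoxy group, whose own bonds stay untouched. The stereocentre at C6 is gone, and the drawing gives the C6-C4 double bond one definite configuration.

How high is the saddle point between these two structures?

Energies are electronic, at B3LYP-D3(BJ)/def2-SVP; the barrier is counted from the minimum at the reactant end of the path; each number in a solvent rests on single points at the gas-phase geometries and is set against the gas phase; 0.5 kcal/mol or less counts as about the same. The calculation finds a barrier of 36.0 kcal/mol in the gas phase for opening the outer ring. In the conductor-like model acetonitrile raises the barrier by 0.8 kcal/mol and toluene raises it by 0.4 kcal/mol: the second counts as about the same as in the gas phase. In SMD acetonitrile raises the barrier by 1.7 kcal/mol and toluene raises it by 1.4 kcal/mol. Between the conductor-like model and SMD the barrier differs most for toluene: by 1.0 kcal/mol, SMD's being the higher. By charge is meant the IAO charge. The labelled atoms are C6, the carbon bearing the trifluoromethoxy group, C5, the methylene carbon, and C9 and C4, the ring-fusion carbons; C6-C5 breaks, C6-C4 and C9-C5 rise to double bonds, and C9-C4 drops to a single bond. The labelled atoms bear about as much charge, whatever its sign, at the transition state as at the reactant end of the path. Take 100 steps computed alike whose labelled atoms bear about as much charge, signs aside, at the transition state: acetonitrile in the conductor-like model lowers the barrier in 51 of them, leaves it about the same in 33 and raises it in 16; this step is among the 16 with the higher barrier; in SMD acetonitrile raises this step's barrier.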